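`Clc1cccc([C:2]#[N+:1][O-:5])c1.O=C[C:8](Cl)=[CH2:6]`

The bonds to be made and broken run between the labelled atoms C2, C8, O5 and C6 of the reaction `Clc1cccc([C:2]#[N+:1][O-:5])c1.O=C[C:8](Cl)=[CH2:6]>>O=C[C@:8]1(Cl)[C:2](c2cccc(Cl)c2)=[N:1][O:5][CH2:6]1`. The step drawn here, read from left to right, is a 1,3-dipolar cycloaddition of a nitrile oxide to an alkene. In the nitrile oxide `[O-:5][N+:1]#[C:2]c1cccc(Cl)c1`, C2 is triple-bonded to N1, which bears a formal positive charge, and N1 is singly bonded to O5, which bears a formal negative charge. C2 also carries a benzene ring with a chlorine atom meta to the point of attachment. The alkene `[CH2:6]=[C:8](Cl)C=O` has the double bond C8-C6: C6 is a methylene end, and C8 carries a chlorine atom and a formyl group. Two bonds form: C2-C8 joins the nitrile oxide carbon to the substituted alkene carbon, and O5-C6 joins the oxygen to the methylene end. No bond is drawn as breaking. C2-N1 drops to a double bond, and C8-C6 drops to a single bond. The product `O=C[C@@:8]1(Cl)[CH2:6][O:5][N:1]=[C:2]1c1cccc(Cl)c1` is drawn with no formal charges, and its ring of five atoms runs C8, C2, N1, O5, C6 and back to C8. C8, now bonded to four different groups, is a stereocentre, drawn as one configuration. At the saddle point the reacting atoms form a ring of five atoms, and the formyl group is s-cis: its oxygen stands on the same side of its bond to C8 as the double bond C8-C6. The geometries are those optimised in the gas phase, and a solvent model enters by single-point energies on them; barriers are told in electronic energy, at B3LYP-D3(BJ)/def2-SVP; a barrier is counted from the separated molecules. This step's barrier is 7.6 kcal/mol in the gas phase and 8.5 kcal/mol in a conductor-like polarizable continuum model of toluene; the shift with the change of medium is +0.9 kcal/mol. Among the steps counted for the class, 1,540 in all, eight of ten shifts lie from +0.5 kcal/mol to +1.5 kcal/mol, around a median of +0.9 kcal/mol; this step is one of the counted; it lies within that span. Turning to a further step of this class, the barrier in the conductor-like model of toluene is estimated as the one in the gas phase plus 0.9 kcal/mol, the margin being 0.6 kcal/mol, the span's greatest distance from the median; such a margin leaves the continuum model's own error aside; more than half of the median shift is margin here (0.6 kcal/mol of 0.9 kcal/mol): the direction carries to a further step, the size much less so. Put to this step, the rule gives 7.6 kcal/mol plus 0.9 kcal/mol, or 8.5 kcal/mol: to the tenth the barrier computed in the conductor-like model of toluene; without the 0.9 kcal/mol of the rule the gap is 0.9 kcal/mol.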